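Note to self, one step worth keeping: `[C@H:9]1(OC)N(S(=O)(c2c(OC)cc(OC)cc2)=O)C(N[C@@H]1OC)=O.[N:1]1([O:8])C(=O)c2ccccc2C1=O>>COc1cc(ccc1S(N1[C:9](OC)[C@@H](OC)NC1=O)(=O)=O)OC.[N:1]1(C(c2ccccc2C1=O)=O)[OH:8]`

The forecaster thought the new H9-O8 bond would be only moderately strong. It reasoned that this bond would be clearly weaker than the oxygen-hydrogen bond of an ordinary alcohol. The phthalimide oxyl should therefore be no very powerful abstractor. In kind, the step is a hydrogen atom transfer to the phthalimide N-oxyl radical. The forecaster was given the drawings, the bonds that change, the method and what was asked, and no number.

The forecaster thought C9-H9 would be weakened by the methoxy oxygen on C9. It expected that oxygen's lone pair to stabilise the developing radical. It reasoned that the same lone pair would make the site somewhat hydridic, which should suit an electrophilic oxygen radical. The ring nitrogen on C9 was expected to help much less. The forecaster argued that the carbonyl and sulfonyl groups would draw off its lone pair. It thought the inductive pull of that nitrogen would slightly oppose the polar match.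

The forecaster expected the step to be nearly thermoneutral, perhaps slightly uphill. It reasoned that a transfer between carbon and an oxyl oxygen would carry an intrinsic barrier of its own. Polar effects should lower that barrier modestly. The forecaster reasoned that a carbon-hydrogen bond would be a little longer than an oxygen-hydrogen bond at equal bond order. It expected C9-H9 to stretch past H9-O8 at the saddle point. The forecaster concluded with one value for the barrier and one for each of these two lengths.

Now the calculation. Barriers count from the partners' complex, as gas-phase electronic energy. Behind both geometries and energies stands OrbMol v2 (a neural network potential). The potential stands in for ωB97M-V with def2-TZVPD. The electronic energies were corrected by a small network trained on related steps at the potential's target DFT level.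

The computation returns an activation barrier of 31.2 kcal/mol. The blind guess of 13.0 kcal/mol for the barrier was 18.2 kcal/mol too low. For the step as a whole there is a reaction energy of 17.9 kcal/mol, between the path's two minima, where the products lie together as one complex. At this level and between these minima, the step is further uphill than the forecaster expected. The barrier starts from one conformer and arrangement of the partners, and a lower one is not ruled out.

At the oxyl oxygen, the computed structures show N1-O8 of length 1.25 Å at the reactant end, N1-O8 measuring 1.33 Å in the transition structure and N1-O8 measuring 1.37 Å at the path's end.

On the carbon side, the optimised structures have a C9-H9 distance of 1.09 Å at the reactant end and C9-H9 measuring 1.37 Å in the transition state. The forecast of 1.30 Å for C9-H9 ended up 0.07 Å too short.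

For the new bond to oxygen, the geometries give H9-O8 at 0.98 Å at the end of the path and H9-O8 measuring 1.19 Å at the saddle point. The guess of 1.21 Å for H9-O8 turned out 0.02 Å too long. Zero-point energy is left out of the electronic energies, while a hydrogen moves in this step. Not drawn is a hydrogen bond at the end, from the former H9 to a bridging oxygen (two bonds from C9).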